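A: How high is the barrier for this step?

B: Start from the drawing. `CC(C)Cc1c([C:3]([C@@H]2CCCN2)=[O:6])ccnc1OCC(N)=O.[RuH2:1]<-1<-2(<-[C-]#[O+])<-[NH:4](CC[P]2(C)C)CC[P]1(C)C>>CC(C)Cc1c([C@@H:3]([C@@H]2CCCN2)[O-:6])ccnc1OCC(N)=O.[RuH+:1]<-1<-2(<-[NH:4](CC[P]1(C)C)CC[P]2(C)C)<-[C-]#[O+]`. The energies and coordinates were produced by a neural network potential named OrbMol v2.

A: What happens in it?

B: The drawing shows a hydride transfer from ruthenium to a carbonyl carbon, which gives an ion pair. In the organic partner, C3 bears O6 and sits between a pyridine ring and a pyrrolidine ring. The pyridine also carries an isobutyl group and an ether arm ending in a primary amide.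

A: And on the metal?

B: In the starting complex Ru1 holds carbon monoxide and an amine pincer with two dimethylphosphino arms. Ru1 also bears H1 and a further hydride, and N4 bears H4.

A: What does the mark between N4 and Ru1 stand for?

B: In the drawing an arrow marks a bond for which the ligand gives both electrons.

A: Which atoms change partners?

B: By the drawing, C3-H1 forms while Ru1-H1 breaks.

A: Do the two molecules meet before the step?

B: The two drawn molecules form one complex at the start.

A: What becomes of H4?

B: H4 stays on N4, and at the end it holds O6 in an ion pair, and its own move was not followed.

A: And where does H1 end up?

B: At the end H1 still bridges to Ru1, a contact that is not drawn.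

A: What are the distances in the first minimum and in the second minimum?

B: Bond lengths at the start and the end are left out, as too few were checked.

A: And the shape at the transition state?

B: C3-H1 reads 1.65 Å at the saddle point, and Ru1-H1 is 1.78 Å at the transition state. The angle Ru1-H1-C3 measures 149° at the saddle point. O6-C3 measures 1.25 Å in the transition state. At the saddle point O6···H4 measures 1.79 Å, and at the transition state N4-H4 stands at 1.03 Å. At the transition state the angle N4-H4-O6 comes to 163°. Ru1-N4 is 2.18 Å in the transition state.

A: Now the energies. What stands behind them?

B: OrbMol v2 was fitted to ωB97M-V/def2-TZVPD, and a small network taught at that level on similar steps corrected the electronic energies.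

A: From which point are they counted?

B: The scale is gas-phase electronic energy, from the starting minimum. This step has a barrier that comes to 8.0 kcal/mol. Only one starting conformer and arrangement of the partners was followed.

A: And the end of the step?

B: The end lies 1.8 kcal/mol above the start. That leaves a return barrier of 6.2 kcal/mol. Electronic energies hold no zero-point energy, and a hydrogen moves in this step.

A: And the rest of the cycle?

B: The remaining steps of the cycle were not computed.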